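Student: How high is the barrier for the step `C/[CH:8]=[CH:4]\[CH2:5][O:1]/[CH:2]=[CH:6]/Oc1ccccc1>>C[C@@H:8]([CH:4]=[CH2:5])[C@H:6](Oc1ccccc1)[CH:2]=[O:1]`, and what does its transition state look like?

Tutor: The forecaster thought at once that the bonds would change in one concerted move. Let us read the structures it had in front of it. O1 is bonded to C5 on one side and to C2 on the other. C2 is double-bonded to C6, and C6 carries the phenoxy group. C5 is joined to C4, and C4 is double-bonded to C8, which carries the methyl group. That double bond between C4 and C8 is cis. Across the step, C6-C8 forms and O1-C5 breaks. C2-O1 rises to a double bond and C5-C4 rises to a double bond, while C6-C2 drops to a single bond and C4-C8 drops to a single bond.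

As drawn, from left to right, this step is a Claisen-type [3,3]-sigmatropic rearrangement of an allyl vinyl or allyl aryl ether, sulfide or amine.

Now to the substituents. The forecaster reasoned that the phenoxy group on C6 would push electron density toward the forming bond and would lower the barrier. It reasoned that the methyl group on C8 would add a mild penalty and would offset part of that help. The forecaster concluded that the barrier should lie slightly below that of the unsubstituted case. For the shape of the top, the forecaster reasoned that bond breaking at O1-C5 would run a bit ahead of bond making because the cleaving bond should be weaker and the oxygen should take up negative character readily. The phenoxy group on C6 was thought to favour a looser forming bond. The forecaster pictured O1-C5 as stretched and C6-C8 as a longer contact at the top. The forecaster judged that the transition state would be central between reactant and product.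

Now the height of the climb. Unless something else is named, barriers are counted from the reactant at its lowest located minimum and given in free energy (harmonic, 1 atm), in the gas phase, at ωB97M-V/def2-TZVP//B3LYP-D3(BJ)/def2-SVP. For the medium, going from the gas phase to the SMD (solvation model based on density) continuum model of toluene at B3LYP-D3(BJ)/def2-SVP, in electronic energy, moves the barrier, counted from the reactant at its lowest located minimum, by 0.0 kcal/mol: the two values count as about the same. With a polar medium in place of that one, going from the gas phase to the SMD (solvation model based on density) continuum model of acetonitrile at B3LYP-D3(BJ)/def2-SVP, in electronic energy, moves the barrier, counted from the reactant at its lowest located minimum, by 0.5 kcal/mol: the two values count as about the same. Across the functionals, one set of structures, the saddle point and the minima on both sides as optimised at B3LYP-D3(BJ)/def2-SVP, gives a barrier in free energy (harmonic, 1 atm) above the reactant at its lowest located minimum in the gas phase of 23.1 kcal/mol at B3LYP-D3(BJ)/def2-SVP, 31.0 kcal/mol at M06-2X/def2-TZVP, 26.6 kcal/mol at PBE0-D3(BJ)/def2-SVP, 30.2 kcal/mol at ωB97X-D/def2-TZVP and 30.2 kcal/mol at ωB97M-V/def2-TZVP. The blind forecast of 27.0 kcal/mol for the barrier in free energy (harmonic, 1 atm) above the reactant at its lowest located minimum at ωB97M-V/def2-TZVP//B3LYP-D3(BJ)/def2-SVP in the gas phase was 3.2 kcal/mol too low. The step as a whole comes to a -19.9 kcal/mol reaction energy between the reactant and the product, each at its lowest located minimum, in free energy (harmonic, 1 atm) at ωB97M-V/def2-TZVP//B3LYP-D3(BJ)/def2-SVP in the gas phase.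

Next, the geometry. The six reacting atoms form a ring in the chair shape at the saddle point. The new bond finishes as C6-C8 at 1.55 Å at the product end of the path. The optimised structure has C6-C8 at 2.44 Å at the transition state. The forecast of 2.25 Å for C6-C8 was 0.19 Å too short. The bond that breaks starts as O1-C5 at 1.44 Å at the reactant end of the path, and the optimised structure has O1-C5 at 1.98 Å at the transition state. The forecast of 1.95 Å for O1-C5 was 0.03 Å too short, which counts as a hit.

That leaves your second question, on the look of the top. The charges are IAO charges and the bond orders are of Wiberg's kind, in the IAO basis, at B3LYP-D3(BJ)/def2-SVP. The two bonds in question show a C6-C8 bond order of 0.25 at the transition state and an O1-C5 bond order of 0.39. Around the ring stand a C6-C2 bond order of 1.44 and a C4-C8 bond order of 1.51. Beside them stand a C2-O1 bond order of 1.43 and a C5-C4 bond order of 1.41. Measured against the whole step, C6-C8 stands at 26% of its change in bond order, and O1-C5 stands at 58% of its change in bond order. Along the path the bonds change in one stage, and along the path C6-C8 lags behind O1-C5. The two forming and breaking bonds have made 42% of their change in bond order on average at the transition state. The blind forecast that the transition state would be central holds: the saddle point is central.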